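In `N#Cc1ccc(/[N:2]=[CH:4]/[O:3][c:5]2ccccc2)cc1>>N#Cc1ccc([N:2]([CH:4]=[O:3])[c:5]2ccccc2)cc1`, C5-N2 forms and C5-O3 breaks. Read it the way I read any scheme on a whiteboard: one phenyl ring changes its address. On the left, O3 links two carbons: C4, which carries one hydrogen, and C5, a ring carbon of the phenyl group with no substituent. C4 is joined by a double bond to N2, and N2 carries the other ring, the one with the cyano group para to N2. On the right, N2 holds three carbons: C4, C5 and a ring carbon of the cyanophenyl group. O3 now holds C4 alone. So the phenyl group has gone from oxygen to nitrogen, and the product is a formamide with two different aryl groups on one nitrogen.

The two structures are isomers: every atom on the left turns up on the right. C4 keeps both of its neighbours, N2 and O3, and it keeps its hydrogen. What changes there is the bookkeeping: C4-N2 drops to a single bond and O3-C4 rises to a double bond. The carbonyl of the formamide is that new double bond. The phenyl ring keeps the same attachment carbon on both sides, C5, and no other ring position is involved. The cyano group, the ring that bears it and the other five carbons of the phenyl ring read the same across the arrow. The practical question is how high the saddle point for this shift stands.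

Energies are electronic, at B3LYP-D3(BJ)/def2-SVP; the barrier is counted from the minimum at the reactant end of the path; each number in a solvent rests on single points at the gas-phase geometries and is set against the gas phase; 0.5 kcal/mol or less counts as about the same. The shift in question carries the phenyl ring from O3 to N2. The calculation gives it a barrier of 45.0 kcal/mol in the gas phase. In the conductor-like model acetonitrile lowers the barrier by 1.3 kcal/mol and toluene lowers it by 0.7 kcal/mol. In SMD acetonitrile lowers the barrier by 1.6 kcal/mol and toluene lowers it by 0.9 kcal/mol. The conductor-like model and SMD lie within 0.5 kcal/mol of each other in the barrier, for each solvent. By charge is meant the IAO charge. The labelled atoms are N2, the nitrogen bearing the cyanophenyl ring; C4, the carbon with one hydrogen; O3, the oxygen; and C5, the phenyl ring carbon; at them C5-N2 forms, C5-O3 breaks, O3-C4 rises to a double bond and C4-N2 drops to a single bond. The labelled atoms bear about as much charge, whatever its sign, at the transition state as at the reactant end of the path. In every 100 steps computed alike whose labelled atoms bear about as much charge, signs aside, at the transition state, acetonitrile in the conductor-like model lowers the barrier in 46, raises it in 18 and leaves it about the same in 36: this step belongs to the 46 with the lower barrier; in SMD acetonitrile lowers this step's barrier.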